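Start with the drawing. `C/[N:1]=[N+:5](/C)[O-:6]` has a methyl group on N1 and a methyl group on N5, and O6 sits on N5 with the negative formal charge. `C/[N+:5]([O-:6])=[N:1]/C(F)(F)F` keeps N5 and O6 as they are and carries a trifluoromethyl group on N1. That is the one change. Both react with `[CH:4]#[C:3]OC`, which has its methoxy group on C3 and a hydrogen on C4. I read the new bonds off the products: N1-C3 forms and O6-C4 forms, and the ring that closes holds five atoms, N1, N5, O6, C4 and C3. The varied group stands directly on N1, an atom that gains a bond.

Before any number, I set out what a forecaster expected from the structures alone. The forecaster reasoned that the methoxy group would place the occupied frontier orbital of the alkyne high. It reasoned that the reaction should then be governed mainly by the empty orbital of the dipole across N1 and O6. A methyl group on N1 was expected to leave that empty orbital high. The trifluoromethyl group was expected to pull it down and to improve the match with the alkyne. The forecaster concluded that the trifluoromethyl member would have the lower barrier. It also guessed a size for the gap between the two barriers.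

Energies are given in electronic energy at ωB97M-V/def2-TZVP//B3LYP-D3(BJ)/def2-SVP in the gas phase, unless something else is named, and a barrier is counted from the separated molecules. The blind forecast that the trifluoromethyl member would have the lower barrier holds: the barrier in electronic energy above the separated molecules at ωB97M-V/def2-TZVP//B3LYP-D3(BJ)/def2-SVP in the gas phase for the methyl member, 29.2 kcal/mol, is higher than that for the trifluoromethyl member, 25.9 kcal/mol. As to the size of the gap, the blind forecast of 3.0 kcal/mol for the gap by which the trifluoromethyl member would lie below the other, both barriers taken in electronic energy above the separated molecules at ωB97M-V/def2-TZVP//B3LYP-D3(BJ)/def2-SVP in the gas phase, came out 0.3 kcal/mol too small, which counts as a hit.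

Taken from the methyl member to the trifluoromethyl member, the barrier in electronic energy above the separated molecules at ωB97M-V/def2-TZVP//B3LYP-D3(BJ)/def2-SVP in the gas phase of the trifluoromethyl member lies 3.3 kcal/mol below that of the methyl member. A second pair of barriers sits beside these: the barrier in electronic energy above the separated molecules at B3LYP-D3(BJ)/def2-SVP in the gas phase for the methyl member, 22.6 kcal/mol, is higher than that for the trifluoromethyl member, 18.0 kcal/mol. Next comes the end of the step, the rings `COC1=CON(C)N1C` and `COC1=CON(C)N1C(F)(F)F`. For these two products, the reaction energy in electronic energy between the separate, relaxed molecules of the two sides at ωB97M-V/def2-TZVP//B3LYP-D3(BJ)/def2-SVP in the gas phase for the methyl member, -38.3 kcal/mol, is higher than that for the trifluoromethyl member, -43.9 kcal/mol.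

Now the transition states, each with its ring of five reacting atoms. The bond orders are of Wiberg's kind, in the IAO basis and the charges are IAO charges, at B3LYP-D3(BJ)/def2-SVP. The transition state is early in both members. The varied group sits on N1. I take N1-C3 now. In the calculation, the share of its change in bond order that N1-C3 has made at the transition state of the trifluoromethyl member, 30%, is smaller than that at the transition state of the methyl member, 36%. I turn to O6-C4, the other new bond. The two members are about the same in the share of its change in bond order that O6-C4 has made and the charge on C4, all at the transition state. Inside the methyl member, O6-C4 and N1-C3 are about equally far along at the transition state of the methyl member.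

Charges on the reacting atoms are what I have left. I start at N1, where the group sits: the charge on N1 at the transition state of the trifluoromethyl member, -0.31 e, is more negative than that at the transition state of the methyl member, -0.24 e. Its bonding partner C3 comes then: the charge on C3 at the transition state of the trifluoromethyl member, 0.14 e, is more positive than that at the transition state of the methyl member, 0.11 e. That leaves O6: the charge on O6 at the transition state of the methyl member, -0.37 e, is more negative than that at the transition state of the trifluoromethyl member, -0.33 e.

Does the charge on O6 at the transition state go along with the barrier in this pair?

In this pair the lower barrier in electronic energy above the separated molecules at ωB97M-V/def2-TZVP//B3LYP-D3(BJ)/def2-SVP in the gas phase goes with the less negative charge on O6 at the transition state.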